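`C/[CH:7]=[CH:9]/[CH:1]=[CH:5]/C#N.FC(F)(F)[CH:8]=[O:6]`

Student: If a paper quotes one barrier for this cycloaddition, how much does that number depend on the level at which it was obtained?

Tutor: Start with the ring of atoms in which the bonds change. At the saddle point six reacting atoms form a ring: C7, C9, C1 and C5 of the diene `C/[CH:7]=[CH:9]/[CH:1]=[CH:5]/C#N`, and C8 and O6 of the aldehyde `FC(F)(F)[CH:8]=[O:6]`. C7 bears the methyl group, C5 the cyano group, C8 the trifluoromethyl group. Two bonds form: C7-C8 is a new bond between carbon atoms, and C5-O6 is a new bond from carbon to oxygen. Inside the diene, C9-C1 rises to a double bond, while C7-C9 drops to a single bond and C1-C5 drops to a single bond. In the aldehyde, C8-O6 drops to a single bond. The result is `C[C@H]1C=C[C@@H](C#N)O[C@@H]1C(F)(F)F`, and the approach is exo.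

The saddle point and the minima on both sides were optimised at B3LYP-D3(BJ)/def2-SVP; every other level is a single point on those geometries. Before any energy we need a convention: barriers are counted from the separated molecules; unless something else is named they are given in electronic energy, in the gas phase, at B3LYP-D3(BJ)/def2-SVP. How high is the climb at the geometry's own level, and what does the reaction return? The calculation finds a barrier in electronic energy above the separated molecules at B3LYP-D3(BJ)/def2-SVP in the gas phase that comes to 17.9 kcal/mol. Beside it stands a reaction energy of -24.9 kcal/mol in electronic energy between the separate, relaxed molecules of the two sides at B3LYP-D3(BJ)/def2-SVP in the gas phase.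

What do the other levels give for the same step? Take them by name, starting with the other basis sets. With the split-valence Pople basis, in electronic energy in the gas phase, the change from B3LYP-D3(BJ)/def2-SVP to B3LYP-D3(BJ)/6-31G(d)//B3LYP-D3(BJ)/def2-SVP moves the barrier, counted from the separated molecules, by 0.5 kcal/mol, which counts as about the same. With the triple-zeta basis, in electronic energy in the gas phase, the change from B3LYP-D3(BJ)/def2-SVP to B3LYP-D3(BJ)/def2-TZVP//B3LYP-D3(BJ)/def2-SVP raises the barrier, counted from the separated molecules, by 5.6 kcal/mol. The reaction energy there is a reaction energy of -16.7 kcal/mol in electronic energy between the separate, relaxed molecules of the two sides at B3LYP-D3(BJ)/def2-TZVP//B3LYP-D3(BJ)/def2-SVP in the gas phase.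

Next come the two levels whose names lack the dispersion term. For one of them, in electronic energy in the gas phase, the change from B3LYP-D3(BJ)/def2-SVP to B3LYP/def2-SVP//B3LYP-D3(BJ)/def2-SVP raises the barrier, counted from the separated molecules, by 8.5 kcal/mol. For the other, in electronic energy in the gas phase, the change from B3LYP-D3(BJ)/def2-SVP to B3LYP/6-31G(d)//B3LYP-D3(BJ)/def2-SVP raises the barrier, counted from the separated molecules, by 8.0 kcal/mol.

Then the level with the other functional: in electronic energy in the gas phase, the change from B3LYP-D3(BJ)/def2-SVP to PBE0-D3(BJ)/def2-SVP//B3LYP-D3(BJ)/def2-SVP lowers the barrier, counted from the separated molecules, by 1.5 kcal/mol. Its companion number is a reaction energy of -33.2 kcal/mol in electronic energy between the separate, relaxed molecules of the two sides at PBE0-D3(BJ)/def2-SVP//B3LYP-D3(BJ)/def2-SVP in the gas phase.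

What does the whole set of barriers look like side by side? For this one saddle point, with the saddle point and the minima on both sides kept as optimised at B3LYP-D3(BJ)/def2-SVP, the barrier in electronic energy above the separated molecules in the gas phase comes to 17.9 kcal/mol at B3LYP-D3(BJ)/def2-SVP, 25.9 kcal/mol at B3LYP/6-31G(d), 26.4 kcal/mol at B3LYP/def2-SVP, 17.4 kcal/mol at B3LYP-D3(BJ)/6-31G(d), 23.5 kcal/mol at B3LYP-D3(BJ)/def2-TZVP and 16.4 kcal/mol at PBE0-D3(BJ)/def2-SVP. Outside that comparison, ωB97M-V/def2-TZVP, which benchmarks usually find more accurate, gives this step a barrier of 24.6 kcal/mol and a reaction energy of -27.5 kcal/mol on the same geometries.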